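`CS[C:6](=[S:7])[O:5][C@@H:8](C)[CH2:3]Cc1cccnc1`

Both reactants carry the same reacting core, and the groups on it can be read off as drawn. C8 bears O5 and a methyl group, while C3 bears H3 and a methylene group. The 3-pyridyl member is drawn as `CS[C:6](=[S:7])[O:5][C@@H:8](C)[CH2:3]Cc1cccnc1>>CS[C:6]([SH:7])=[O:5].C/[CH:8]=[CH:3]\Cc1cccnc1`, and the acetoxymethyl member as `CS[C:6](=[S:7])[O:5][C@@H:8](C)[CH2:3]CCOC(C)=O>>CS[C:6]([SH:7])=[O:5].CC(=O)OCC/[CH:3]=[CH:8]\C`. In each, H3-S7 forms, H3-C3 breaks and C8-O5 breaks, and the reacting atoms form a ring of six atoms at the transition state.

What has been changed? The methylene group on C3 carries a 3-pyridyl ring in one member and an acetoxymethyl group in the other. The changed group is joined to the atom next to C3, and no atom of the reacting ring belongs to it.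

What should so remote a change do to the barrier? The forecaster expected both groups to act mainly through weak inductive effects and conformational preferences. It reasoned that the two barriers would be nearly identical. It expected the 3-pyridyl member to sit marginally lower because the methylene beside the ring should be slightly more polarizable than the ester-ended chain. Unless something else is named, barriers are counted from the reactant at its lowest located minimum and given in electronic energy, in the gas phase, at ωB97M-V/def2-TZVP//B3LYP-D3(BJ)/def2-SVP. The blind forecast that the two barriers would come out about the same does not hold: the barrier in electronic energy above the reactant at its lowest located minimum at ωB97M-V/def2-TZVP//B3LYP-D3(BJ)/def2-SVP in the gas phase for the 3-pyridyl member, 45.1 kcal/mol, is higher than that for the acetoxymethyl member, 42.0 kcal/mol. On the size of the gap, the blind forecast of 0.5 kcal/mol for the gap between the two barriers in electronic energy above the reactant at its lowest located minimum at ωB97M-V/def2-TZVP//B3LYP-D3(BJ)/def2-SVP in the gas phase came out 2.6 kcal/mol too small.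

As the effect of the one change in the structure, the barrier in electronic energy above the reactant at its lowest located minimum at ωB97M-V/def2-TZVP//B3LYP-D3(BJ)/def2-SVP in the gas phase of the 3-pyridyl member lies 3.1 kcal/mol above that of the acetoxymethyl member.

What do the two transition states look like, bond by bond? Bond orders are Wiberg bond orders in the IAO basis, at B3LYP-D3(BJ)/def2-SVP. The changed group hangs on the carbon joined to C3. The bond to ask about is H3-C3, where the share of its change in bond order that H3-C3 has made at the transition state of the 3-pyridyl member, 42%, is larger than that at the transition state of the acetoxymethyl member, 36%. Then comes the bond that takes up H3, where the share of its change in bond order that H3-S7 has made at the transition state of the acetoxymethyl member, 29%, is smaller than that at the transition state of the 3-pyridyl member, 36%. At the carbon-oxygen bond, the share of its change in bond order that C8-O5 has made at the transition state of the acetoxymethyl member, 72%, and that at the transition state of the 3-pyridyl member, 75%, are about the same.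

How do the bonds of one member stand against each other? At the transition state of the 3-pyridyl member, H3-C3 is less advanced than C8-O5, and at the transition state of the 3-pyridyl member, C8-O5 is further along than H3-S7. In the same way, at the transition state of the acetoxymethyl member, C8-O5 is further along than H3-C3, and at the transition state of the acetoxymethyl member, C8-O5 is further along than H3-S7.

How evenly do the bonds change overall? On average the three forming and breaking bonds stand at 51% of their change in bond order at the transition state of the 3-pyridyl member, while on average the three forming and breaking bonds stand at 46% of their change in bond order at the transition state of the acetoxymethyl member. The 3-pyridyl member shows a synchronicity of 0.76 at the transition state of the 3-pyridyl member, and the acetoxymethyl member shows a synchronicity of 0.71 at the transition state of the acetoxymethyl member. On the place of the saddle point along the path, the transition state is central in both members.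

Where does the step end? The reaction energy in electronic energy between the separate, relaxed molecules of the two sides at ωB97M-V/def2-TZVP//B3LYP-D3(BJ)/def2-SVP in the gas phase for the acetoxymethyl member, 15.2 kcal/mol, is lower than that for the 3-pyridyl member, 16.9 kcal/mol.

One question remains: how does the pair stand at the level of the geometries? The barrier in electronic energy above the reactant at its lowest located minimum at B3LYP-D3(BJ)/def2-SVP in the gas phase for the 3-pyridyl member, 38.2 kcal/mol, is higher than that for the acetoxymethyl member, 36.7 kcal/mol.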